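Which groups sit on the reacting atoms or next to them? The reaction as drawn is `COC[N:2]=[N+:7]=[N-:4].CCOC[C:3]#[CH:5]>>CCOC[c:3]1[n:2](COC)[n:7][n:4][cH:5]1`.

The step drawn here, read from left to right, is a 1,3-dipolar cycloaddition of an azide to an alkyne.

What does each molecule bring to the reacting atoms? The azide `COC[N:2]=[N+:7]=[N-:4]` is a chain of three nitrogens, N2, N7 and N4, with a positive formal charge on the central N7 and a negative one on the terminal N4. N2 carries a methoxymethyl group through its methylene carbon. The alkyne `[CH:5]#[C:3]COCC` has a terminal triple bond, C3-C5. C5 carries a hydrogen, and C3 carries an ethoxymethyl group through a methylene carbon.

Which bonds are new? Two bonds form, N2-C3 and N4-C5, and each joins an end of the azide chain to an end of the alkyne.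

Where do the groups stand in the product? The product `CCOC[c:3]1[cH:5][n:4][n:7][n:2]1COC` has a five-membered ring of C3, N2, N7, N4 and C5. The methoxymethyl group on N2 and the ethoxymethyl group on C3 stand on neighbouring ring atoms. C5, bonded to N4 and C3, bears the one ring hydrogen. The product as drawn has no formal charges.

The geometries are those optimised in the gas phase, and a solvent model enters by single-point energies on them; the level is B3LYP-D3(BJ)/def2-SVP throughout, and the kind of energy is electronic; every barrier is taken from the separated molecules.

In the gas phase this step's barrier is 9.7 kcal/mol; in a conductor-like polarizable continuum model of toluene it is 11.2 kcal/mol, and the shift is +1.5 kcal/mol.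

Looking at all 486 counted steps of this class, the shift of the barrier has +1.1 kcal/mol as its median and +0.6 kcal/mol to +1.7 kcal/mol as the span of eight in ten; this step belongs to those counted and lies within that span.

As for a further step of this class, add 1.1 kcal/mol to the value in the gas phase, and the result estimates that step's barrier in the conductor-like model of toluene, plus or minus 0.6 kcal/mol, the span's greatest distance from the median; the margin takes up the spread of the shift: how near a continuum model comes to a real solvent is another matter; at 0.6 kcal/mol the margin is over half of the median's 1.1 kcal/mol: the rule says which way the barrier shifts rather than how far.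

Worked through for this step, 9.7 kcal/mol plus 1.1 kcal/mol equals 10.8 kcal/mol; in the conductor-like model of toluene the calculation finds 11.2 kcal/mol; the gap, 0.4 kcal/mol, lies inside the margin; with nothing added the gap would be 1.5 kcal/mol.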